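Bonds to make in `[CH:1]#[N+:7][CH2-:8].COc1cccc([C:4]#[CH:6])c1>>COc1cccc([C:4]2=[CH:6][CH:1]=[N:7][CH2:8]2)c1`: C1-C6 and C8-C4; no bond has to be broken outright.

The step drawn here, read from left to right, is a 1,3-dipolar cycloaddition of a nitrile ylide to an alkyne.

Left side, the ylide `[CH:1]#[N+:7][CH2-:8]`: C1 carries one hydrogen and a triple bond to N7, N7 holds the positive formal charge, and its other neighbour is C8, a methylene end with the negative formal charge. The other reactant, `[CH:6]#[C:4]c1cccc(OC)c1`, is an aryl alkyne: C6 is the terminal carbon with one hydrogen, triple-bonded to C4, and C4 carries a benzene ring with a methoxy group meta to it. Right side, `COc1cccc([C:4]2=[CH:6][CH:1]=[N:7][CH2:8]2)c1` is one neutral molecule, and both formal charges are gone. Its new five-membered ring is made of C4, C6, C1, N7 and C8. The new bond C1-C6 ties the ylide's hydrogen-bearing carbon to the alkyne's terminal carbon, and the new bond C8-C4 ties the methylene end to the aryl-bearing carbon. C6-C4 is double in the product, and the link from C1 to N7 is a carbon-nitrogen double bond. C8 is the ring's one carbon with no double bond.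

One set of geometries, optimised at B3LYP-D3(BJ)/def2-SVP, serves both levels; the comparison is of electronic energies in the gas phase; by reaction energy is meant the difference between the separate, relaxed molecules of the two sides. This step's reaction energy is -93.6 kcal/mol at B3LYP-D3(BJ)/def2-SVP and -95.9 kcal/mol at ωB97M-V/def2-TZVP; the shift is -2.3 kcal/mol. Over 296 counted steps of this class, the median shift is -2.9 kcal/mol and eight of ten fall between -4.5 kcal/mol and -2.2 kcal/mol; this step, one of those counted, lies inside that span. As to a further step of the class, its reaction energy at B3LYP-D3(BJ)/def2-SVP less 2.9 kcal/mol stands for the one at ωB97M-V/def2-TZVP, allowing 1.6 kcal/mol, that span's farthest reach from its median; what the margin covers is the shift's spread among the counted steps, not the error of either level. Worked on this step, -93.6 kcal/mol less 2.9 kcal/mol makes -96.5 kcal/mol; the calculation at ωB97M-V/def2-TZVP has -95.9 kcal/mol, 0.6 kcal/mol away, inside the margin.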